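What has to happen to the bonds in `CNC(=O)[C@H]1C[C@@H:4]2[CH:6]=[CH:9][C@@:2]1(C(=O)OC)[C:5](=O)[O:1]2>>CNC(=O)[C@H]1C[CH:4]=[CH:6][CH:9]=[C:2]1C(=O)OC.O=[C:5]=[O:1]`, and how high is the barrier for it?

Two bonds have to break, C2-C5 and C4-O1. The step drawn here, read from left to right, is a retro-Diels-Alder loss of carbon dioxide from the bicyclic adduct of a 2-pyrone and an alkene. The reactant is a bicycle with C2 and C4 as its bridgeheads, and three bridges of two atoms each join them. One bridge is C9 and C6, each bearing one hydrogen, with a double bond drawn between them. The second is the lactone bridge: C5 is a carbonyl carbon bonded to C2, and O1 is the ring oxygen that ties C5 to C4. The third is saturated: a methylene group on C4, then a ring carbon that bears a methylamide group and is bonded to C2. C2 has no hydrogen; besides its three ring bonds it carries a methyl ester group. C4 carries one hydrogen. Both bonds that break belong to the lactone bridge, and that bridge departs whole as carbon dioxide, with O1-C5 rising to a double bond beside the carbonyl already on C5. What stays behind is a six-membered carbon ring. In it C2-C9 rises to a double bond, C6-C4 rises to a double bond, and C9-C6 drops to a single bond. The new ring is a conjugated cyclohexadiene, with the methyl ester group now on the alkene carbon C2 and a single vinylic hydrogen on C4.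

Counted from the reactant at its lowest located minimum: electronic energies, gas phase, geometries from B3LYP-D3(BJ)/def2-SVP throughout. This step's barrier reads 28.7 kcal/mol at B3LYP-D3(BJ)/def2-SVP and 35.9 kcal/mol at ωB97M-V/def2-TZVP, a move by +7.2 kcal/mol. In its class, 244 steps computed alike, the same change comes to +6.9 kcal/mol in the median and to between +6.3 kcal/mol and +7.3 kcal/mol in eight of ten: this step lies inside that span. In eight of ten or more of these steps the class's median, added to the barrier at B3LYP-D3(BJ)/def2-SVP, gave the barrier at ωB97M-V/def2-TZVP to within 0.6 kcal/mol: on a next step of the class computed alike allow for that much. Taken as it is, this step's barrier at B3LYP-D3(BJ)/def2-SVP misses the one at ωB97M-V/def2-TZVP by 7.2 kcal/mol; adding the median gives 35.6 kcal/mol and leaves 0.3 kcal/mol: within the allowance. The 244 steps counted include this step.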